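`C/[CH:7]=[CH:4]/[CH:2]=[CH2:1].O=C1C=CC(=O)[CH:5]=[C:9]1Br`

The ring of atoms in which the bonds change at the saddle point has six members, C1, C2, C4, C7, C5 and C9, and they come from the two molecules of `C/[CH:7]=[CH:4]/[CH:2]=[CH2:1].O=C1C=CC(=O)[CH:5]=[C:9]1Br>>C[C@H:7]1[CH:4]=[CH:2][CH2:1][C@@:9]2(Br)C(=O)C=CC(=O)[C@@H:5]12`. As drawn, from left to right, this step is a Diels-Alder reaction.

Which molecules meet? The diene is `[CH2:1]=[CH:2]/[CH:4]=[CH:7]/C`, an open chain of five carbons with double bonds between C1 and C2 and between C4 and C7. Its end C1 is a methylene, and C7 bears a methyl group and a hydrogen. The dienophile is `O=C1C=CC(=O)[C:9](Br)=[CH:5]1`, a bromobenzoquinone: a ring of six carbons with two carbonyl groups. In it C9 bears the bromine and C5 a hydrogen, and each of these two atoms is bonded to a carbonyl carbon.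

Which bonds change? C1-C9 forms and C7-C5 forms, each a new bond between the two molecules. C1-C2 drops to a single bond, C4-C7 drops to a single bond, and C9-C5 drops to a single bond. C2-C4 rises to a double bond.

What is new in the product? A new ring shares C9-C5 with the old carbon ring. C9 now bears bromine and three carbons, C5 a hydrogen and three carbons, and C7 a methyl group, a hydrogen and two ring carbons.

One level throughout, B3LYP-D3(BJ)/def2-SVP, gas phase, geometries and harmonic frequencies included; in this class two molecules meet at the saddle point; each barrier is taken from the separated molecules.

To the electronic barrier is added the change in zero-point energy, the energy that a molecule's vibrations keep even at absolute zero.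

This step's barrier goes from 6.2 kcal/mol in electronic energy to 8.0 kcal/mol with zero-point energy: by +1.8 kcal/mol.

In the 3,922 steps counted for this class the median correction is +1.7 kcal/mol, four in five from +1.3 kcal/mol to +2.1 kcal/mol; this step's correction lies inside that range.

The rule to carry over: electronic barrier plus 1.7 kcal/mol gives the barrier with zero-point energy, within 0.4 kcal/mol for at least four in five counted steps.

For this step the sum is 7.9 kcal/mol, the computed barrier 8.0 kcal/mol: a gap of 0.1 kcal/mol, inside the margin.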